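Start with what you can read off the drawing. The diene is `COC/[CH:9]=[CH:8]/[CH:5]=[CH2:1]`: four carbons in a row, C1, C5, C8 and C9, with double bonds at C1-C5 and C8-C9. C1 is a bare methylene end. C9 carries the methoxymethyl group, the one substituent on the chain. The partner is `N#C[C:6](C#N)=[CH2:2]`, whose double bond joins C2 and C6: C2 is again a bare methylene end, and C6 carries two cyano groups. So each molecule has one substituted end and one bare end.

What does that give you? The ends can pair up in two ways. On the ortho path, C1-C2 forms and C9-C6 forms: `COC/[CH:9]=[CH:8]/[CH:5]=[CH2:1].N#C[C:6](C#N)=[CH2:2]>>COC[C@@H:9]1[CH:8]=[CH:5][CH2:1][CH2:2][C:6]1(C#N)C#N`. On the meta path, C1-C6 forms and C9-C2 forms: `COC/[CH:9]=[CH:8]/[CH:5]=[CH2:1].N#C[C:6](C#N)=[CH2:2]>>COC[C@H:9]1[CH:8]=[CH:5][CH2:1][C:6](C#N)(C#N)[CH2:2]1`. Two bonds form in each case, and each product carries a six-membered ring. In `COC[C@@H:9]1[CH:8]=[CH:5][CH2:1][CH2:2][C:6]1(C#N)C#N`, C6 with its two cyano groups sits directly on C9, the carbon with the methoxymethyl group. In `COC[C@H:9]1[CH:8]=[CH:5][CH2:1][C:6](C#N)(C#N)[CH2:2]1`, C2 stands between C6 and C9. On both paths C1-C5 and C8-C9 drop to a single bond, C5-C8 rises to a double bond, and C2-C6 drops to a single bond. At the transition state of each path, the reacting atoms form a ring of six.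

Which pairing would you pick from the structures alone? The forecaster reasoned that C2 would be the strongly electrophilic carbon of the partner. It reasoned that the decisive bond would be the one from C2 to the more nucleophilic end of the diene. The forecaster judged that the methoxymethyl group would be a weak donor. Such a donor should raise the electron density at the opposite end, which would make C1 the better nucleophile and C9 the poorer one. The ortho path should then pair the best nucleophilic carbon with the best electrophilic carbon in C1-C2, and the contact between C9 and C6 should cost little. The meta path would have to join the poorer nucleophile C9 to C2, and the forecaster expected no compensating gain from C1-C6. The forecaster expected that the ortho barrier would be the lower one, and it guessed a definite size for the gap.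

Energies are given in electronic energy at ωB97M-V/def2-TZVP//B3LYP-D3(BJ)/def2-SVP in the gas phase and a barrier is counted from the separated molecules, unless something else is named. On the two barriers, the blind forecast that the ortho path would have the lower barrier holds: the barrier in electronic energy above the separated molecules at ωB97M-V/def2-TZVP//B3LYP-D3(BJ)/def2-SVP in the gas phase on the ortho path, 10.9 kcal/mol, is lower than that on the meta path, 12.8 kcal/mol. The blind forecast of 2.5 kcal/mol for the gap by which the ortho path would lie below the other, both barriers taken in electronic energy above the separated molecules at ωB97M-V/def2-TZVP//B3LYP-D3(BJ)/def2-SVP in the gas phase, came out 0.6 kcal/mol too large, which counts as a hit.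

Set the two paths side by side once more: the barrier in electronic energy above the separated molecules at ωB97M-V/def2-TZVP//B3LYP-D3(BJ)/def2-SVP in the gas phase of the ortho path lies 1.9 kcal/mol below that of the meta path. With that gap, the ortho path is favoured over the meta path, of the paths computed.

Now you can turn to the bonds themselves. Bond orders are Wiberg bond orders in the IAO basis, at B3LYP-D3(BJ)/def2-SVP. How far has each new bond come? Take the ortho path: C1-C2 has covered 48% of the way to its product bond order at the ortho transition state, while C9-C6 has covered 13% of the way to its product bond order. At the ortho transition state, C9-C6 is less advanced than C1-C2. Now the meta path: C9-C2 has covered 49% of the way to its product bond order at the meta transition state, while C1-C6 has covered 21% of the way to its product bond order. At the meta transition state, C9-C2 is further along than C1-C6.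

What do you see when you average each pair? The mean share of their change in bond order that the two forming bonds have made at the meta transition state, 35%, and that at the ortho transition state, 31%, are about the same. As for position along the path, the transition state is early in both paths. And how evenly do the two new bonds share the work? The synchronicity at the ortho transition state, 0.43, is smaller than that at the meta transition state, 0.61.

What about the products? The reaction energy in electronic energy between the separate, relaxed molecules of the two sides at ωB97M-V/def2-TZVP//B3LYP-D3(BJ)/def2-SVP in the gas phase on the meta path, -48.1 kcal/mol, and that on the ortho path, -48.0 kcal/mol, are about the same. Finally, a second set of barriers belongs beside these: the barrier in electronic energy above the separated molecules at B3LYP-D3(BJ)/def2-SVP in the gas phase on the meta path, 6.2 kcal/mol, is higher than that on the ortho path, 2.5 kcal/mol.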